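How high is the barrier that confines the pendant pyridine ring of this compound, and how much does that height alter on passing to free energy?

`Fc1ccc(-n2n[cH:4][c:3]3c2nc[cH:9][c:2]3-[c:7]2[cH:1]ncc[c:6]2[CH3:5])cc1`

The drawing holds three aromatic units and a fused junction. A pyrazole ring shares an edge with a pyridine ring, and C3 is one of the fusion carbons. The pyridine nitrogen of that fused system lies opposite C2. The pyrazole nitrogen bonded to the second fusion carbon carries a phenyl ring with fluorine at its far end, and this group stands well away from the moving part. From C2 a single bond runs to C7 of a second pyridine ring, whose nitrogen is bonded to C1. What happens here is a turn about the single bond between two aromatic rings, through the point where they lie in one plane. Around C7-C2, C1 bears a hydrogen, C6 bears a methyl group, C9 bears a hydrogen and C3 belongs to a fused ring. The drawing also labels C4, the pyrazole carbon that is bonded to C3 and bears H4, and C5, the methyl carbon, with H5 among its hydrogens.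

Several matters stay open in the drawing. Which edge of the pendant ring passes which edge of the fused system? How near do the hydrogens on the two edges come at the saddle point? Does the bond C7-C2 stretch there, and does the angle at C2 give way? Do the forms on either side of the turn lie level?

The route comes first. In the flat form C6 lines up with C9, and C1 with C3. A second flat form, C6 beside C3, was left out.

The shape at the three points follows. The twist of one ring against the other reads 0° at the saddle point, against about 55° before the turn and about 55° after the turn. The dihedral angle C6-C7-C2-C3 measures 180° at the saddle point. Take the methyl edge first. The nearest approach on that side is H5···H9 at 1.96 Å. Turn then to the opposite edge. H1···H4 at 1.76 Å is the closest contact on its side at the saddle point. C7-C2 is 1.48 Å before the turn, 1.50 Å at the saddle point and 1.48 Å after the turn. The angle C7-C2-C9 goes from 123° before the turn to 122° at the saddle point and to 123° after the turn.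

With the geometry read, the energies can be placed. The medium is the gas phase, the energy electronic, the zero the starting minimum; a free energy is named as such. The level is a learned one: OrbMol v2, a neural network potential that copies ωB97M-V/def2-TZVPD; only one starting conformer was followed. Start and end differ by 0.1 kcal/mol in electronic energy and count as level. In free energy the end lies at 0.0 kcal/mol against the start. The turn costs a barrier of 9.7 kcal/mol in electronic energy, and the same passage costs a barrier of 11.4 kcal/mol in free energy (298 K, Grimme's low modes).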